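Which number is the barrier of this step: `C/[CH:2]=[N+:3](/C)[O-:5].C[C:8](C)=[N:6]CC#N>>C[C@H:2]1[N:3](C)[O:5][C:8](C)(C)[N:6]1CC#N`?

Good question, and we begin with the bonds. C2-N6 forms and O5-C8 forms, and these are the two new bonds. C2-N3 drops to a single bond, and N6-C8 drops to a single bond. Read the product and you find a ring of five atoms, C2, N3, O5, C8 and N6, with the cyanomethyl group still on N6 and the two methyl groups still on C8. The formal plus charge on N3 and the formal minus charge on O5 are gone in the product.

The step drawn here, read from left to right, is a 1,3-dipolar cycloaddition of a nitrone to an imine.

The saddle point of this step is the exo one, and its reacting atoms form a ring of five atoms. It is one point on the path, yet several numbers can be quoted as its barrier, all of them correct. Two things stay open. From where is the climb counted? And how high does it come out when the same geometries are taken to other levels?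

Let us fix the convention now: energies are given in electronic energy at ωB97M-V/def2-TZVP//B3LYP-D3(BJ)/def2-SVP in the gas phase and a barrier is counted from the separated molecules, unless something else is named. For our step the calculation gives a barrier of 17.5 kcal/mol above the separated molecules, in electronic energy at ωB97M-V/def2-TZVP//B3LYP-D3(BJ)/def2-SVP in the gas phase.

That is one starting point. For a second one, the calculation arrives at a barrier of 27.1 kcal/mol above the complex of the two partners, in electronic energy at ωB97M-V/def2-TZVP//B3LYP-D3(BJ)/def2-SVP in the gas phase. How far apart do the two zeros lie at the level that produced the geometries? Counted from the complex of the two partners the barrier in electronic energy at B3LYP-D3(BJ)/def2-SVP in the gas phase is 13.7 kcal/mol higher than counted from the separated molecules. Keep basis-set superposition in mind: with a double-zeta basis, partners that sit close use each other's basis functions, so the complex and the saddle point both come out a few kcal/mol too low relative to the separated molecules.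

Now leave the zero alone and turn to the level. Keep the geometries as they are, and ask what each level makes of them. Side by side, the barrier in electronic energy above the separated molecules in the gas phase, always with the saddle point and the minima on both sides as optimised at B3LYP-D3(BJ)/def2-SVP, comes to 13.0 kcal/mol at B3LYP-D3(BJ)/def2-SVP, 13.9 kcal/mol at B3LYP-D3(BJ)/6-31G(d), 18.8 kcal/mol at ωB97X-D/6-311+G(d,p) and 17.5 kcal/mol at ωB97M-V/def2-TZVP.

Each of these can be held against the level of the geometries themselves. From B3LYP-D3(BJ)/def2-SVP to B3LYP-D3(BJ)/6-31G(d)//B3LYP-D3(BJ)/def2-SVP the barrier, counted from the separated molecules, moves by 0.9 kcal/mol: the two values count as about the same; both barriers are in electronic energy in the gas phase. For the other comparison, from B3LYP-D3(BJ)/def2-SVP to ωB97X-D/6-311+G(d,p)//B3LYP-D3(BJ)/def2-SVP the barrier, counted from the separated molecules, rises by 5.8 kcal/mol; both barriers are in electronic energy in the gas phase.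

Last, where does the step lead? The reaction energy belongs to the two minima at the ends of the path, and it comes at two levels. The calculation gives a reaction energy of -6.8 kcal/mol between the minima at the two ends of the path, in electronic energy at B3LYP-D3(BJ)/def2-SVP in the gas phase. The path also shows a reaction energy of -13.0 kcal/mol between the minima at the two ends of the path, in electronic energy at ωB97M-V/def2-TZVP//B3LYP-D3(BJ)/def2-SVP in the gas phase.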